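The forecaster could see the structures and the bonds that change, and it could see no number from the calculation. The reaction as drawn is `C(n1c2nc(NCCOC)nc(N)c2[c:6]([O-:9])n1)c1ccccc1.C[CH2:3][Br:1]>>c1cccc(Cn2n[c:6](c3c2nc(nc3N)NCCOC)[O:9][CH2:3]C)c1.[Br-:1]`. The drawing shows an SN2 attack on an alkyl halide by an aryloxide.

The substrate is built on a five-membered ring fused to a six-membered ring. A benzyl group stands on a ring nitrogen, and the six-membered ring carries an amino group and a methoxyethylamino side chain. The negative charge is drawn on O9, and O9 is bonded to C6. Bromoethane has its bromine on the methylene carbon C3. Between the two sides O9-C3 forms and C3-Br1 breaks, and the right side shows bromide beside an ethoxy group on C6.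

The forecaster pictured O9 attacking C3 from the side opposite bromine. The forecaster reasoned that the charge on O9 would spread into the fused rings, and that this would make the oxygen a weaker attacker than a localized oxyanion. It expected the methyl group on C3 to add slightly to the barrier. It thought bromide would be a good leaving group. The forecaster expected a barrier above that of a hard localized oxyanion. It reasoned that the step would release free energy less strongly than with a localized oxyanion. That should give a fairly central transition state, with C3-Br1 clearly stretched and O9-C3 partly formed.

Now for the calculation. The source of the coordinates and energies is the neural network potential OrbMol v2. The zero is the complex of the two partners, with gas-phase free energy (low modes after Grimme, at 298 K and 1 atm), if nothing else is said. For this step the calculation finds a 14.9 kcal/mol barrier. The blind guess of 17.0 kcal/mol for the barrier proved 2.1 kcal/mol too high. The path was followed from a single starting conformer.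

GFN2-xTB gave both the charges and the Wiberg bond orders. Around the reacting carbon the optimised structure shows an angle O9-C3-Br1 of 163° in the transition state. Among the computed bond orders are an O9-C3 bond order of 0.33 in the transition structure, a C3-Br1 bond order of 0.51 and a C6-O9 bond order of 1.32. On charge, the substrate has given up charge at the transition state, and the bromoethane has taken up charge at the saddle point.

The carbon-bromine bond comes up next, with C3-Br1 at 1.98 Å at the start of the path and C3-Br1 at 2.45 Å at the saddle point. The guess of 2.40 Å for C3-Br1 turned out 0.05 Å too short. The carbon-oxygen bond that forms has O9-C3 measuring 2.06 Å at the transition state, set beside O9-C3 of length 1.46 Å in the path's last minimum. The blind guess of 1.98 Å for O9-C3 in the transition structure lay 0.08 Å too short. The potential mimics ωB97M-V with def2-TZVPD.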